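`[F:8][C:4][F:9].CC(C)(c1c(F)c(F)c(F)c(F)c1F)[C:1]#[CH:3]>>CC(C)(c1c(F)c(F)c(F)c(F)c1F)[C:1]1=[CH:3][C:4]1([F:8])[F:9]`

`[F:8][C:4][F:9].COc1ccccc1C(C)(C)[C:1]#[CH:3]>>COc1ccccc1C(C)(C)[C:1]1=[CH:3][C:4]1([F:8])[F:9]`

The pair shown is made of two reactions of a single class: each time, from left to right as drawn, an addition of a singlet carbene to an alkyne (a cyclopropene forms).

The single change between the two structures is the aryl ring: the pentafluorophenyl member carries a pentafluorophenyl group where the 2-methoxyphenyl member carries a 2-methoxyphenyl group. In the pentafluorophenyl group, fluorine stands on each of the five ring carbons beside the point of attachment and beyond it. In the 2-methoxyphenyl group, a methoxy group stands on one ring carbon directly next to the point of attachment, and the other four ring positions bear hydrogen. The left-hand side of each reaction holds two separate molecules. One is the carbene, whose carbon C4 bears the fluorine atoms F8 and F9. The other is a terminal alkyne, in which C3 carries hydrogen and is triply bonded to C1; C1 is attached to a carbon that bears two methyl groups and the aryl ring. The right-hand side holds one molecule, with a three-membered ring made of C1, C3 and C4. The bonds C4-C3 and C4-C1 are new on that side, and C3-C1, triple on the left, is double on the right. No bond is lost outright. The changed group sits further off on both sides of each reaction: one carbon separates its ring from C1, and it stands on none of C1, C3 and C4.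

For both members the reaction energy is taken between the separate, relaxed molecules of the two sides, right-hand side less left-hand side; lower means further towards the negative; at 1.0 kcal/mol or less apart, two reaction energies are too close to call; in the solvent model no structure is relaxed again: reactants and products stand as optimised in the gas phase; the level B3LYP-D3(BJ)/def2-SVP and electronic energy are common to the four reaction energies.

For the reaction energy in the gas phase the calculation returns -58.7 kcal/mol for the pentafluorophenyl member and -60.1 kcal/mol for the 2-methoxyphenyl member, so that the 2-methoxyphenyl member lies 1.4 kcal/mol lower.

The reaction energies in a conductor-like polarizable continuum model of acetonitrile are -58.6 kcal/mol (the pentafluorophenyl member) and -59.8 kcal/mol (the 2-methoxyphenyl member), so that the 2-methoxyphenyl member lies 1.2 kcal/mol lower.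

Subtracting the pentafluorophenyl member's reaction energy from the 2-methoxyphenyl member's gives the energy of a formal exchange: the 2-methoxyphenyl member's reaction forwards, the pentafluorophenyl member's backwards.

The pentafluorophenyl member's reaction energy shifts by +0.1 kcal/mol between the gas phase and the conductor-like model of acetonitrile; the 2-methoxyphenyl member's shifts by +0.3 kcal/mol: the difference goes from -1.4 kcal/mol to -1.2 kcal/mol, a change of 0.2 kcal/mol.

In this class, where 249 pairs of 147 reactions are counted, signs aside, the median is 0.4 kcal/mol for a reaction energy's shift and 0.3 kcal/mol for a difference's change, and 0.8 kcal/mol bounds the change in eight pairs out of ten; of 101 pairs with a lower member in the gas phase, that member is still the lower in the conductor-like model of acetonitrile in 77, the other one in none, and the call is too close in 24; this pair is one of the pairs counted for the class.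

On a further pair from this class, the difference in the gas phase serves as the estimate in the conductor-like model of acetonitrile, to within 0.8 kcal/mol eight times out of ten; the lower member stays the lower in 77 of 101 pairs that can be ranked; for a single reaction energy the median shift is 0.4 kcal/mol: above a difference's 0.3 kcal/mol, yet under twice that; agreement between the two settings is counted; the accuracy of the continuum model is a separate matter.

The rule, applied to this pair, misses by 0.2 kcal/mol, within the 0.8 kcal/mol allowed; the ranking is the same both times: the 2-methoxyphenyl member lies lower in the gas phase and in the conductor-like model of acetonitrile.

How often such an estimate holds was counted on some computed cases of the class; for further cases it may hold less often.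

B3LYP-D3(BJ)/def2-SVP puts the gas-phase reaction energies too low: on the same geometries ωB97M-V/def2-TZVP gives -51.5 kcal/mol for the pentafluorophenyl member and -52.7 kcal/mol for the 2-methoxyphenyl member.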